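Which bonds have to be made and broken in `C1CO[B:9]([CH2:5][CH:3]=[CH2:1])O1.FC(F)[CH:7]=[O:8]>>FC(F)[C@@H:7]([CH2:1][CH:3]=[CH2:5])[O:8][B:9]1OCCO1`, and what barrier does the calculation give for this step?

As drawn, from left to right, this step is an allylboration of an aldehyde.

The bonds to be made are C1-C7 and B9-O8, and the bond to be broken is C5-B9. One reactant, `[CH2:1]=[CH:3][CH2:5][B:9]1OCCO1`, carries its boron, B9, in a five-membered ring with two oxygens and two carbons. The third substituent on B9 is an allyl group, attached through the methylene carbon C5, with C3 in the middle and the methylene end C1 doubly bonded to C3. The other reactant, `[O:8]=[CH:7]C(F)F`, is an aldehyde whose carbonyl carbon C7, doubly bonded to O8, bears a hydrogen and a difluoromethyl group. C1-C3 drops to a single bond, C3-C5 rises to a double bond, and O8-C7 drops to a single bond. In the product, `[CH2:5]=[CH:3][CH2:1][C@@H:7]([O:8][B:9]1OCCO1)C(F)F`, C7 is a stereocentre, drawn as one configuration, with a hydrogen, the difluoromethyl group, C1 and O8 as its substituents, and B9 has three oxygens. At the saddle point the reacting atoms B9, C5, C3, C1, C7 and O8 form a ring of six atoms, a boat.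

All barriers rest on electronic energies from B3LYP-D3(BJ)/def2-SVP; as its zero a barrier has the separated molecules; no structure was relaxed in a solvent model: each such model acts on the gas-phase geometries as they are. For this step the calculation gives a barrier of 3.6 kcal/mol in the gas phase and of 4.4 kcal/mol in a conductor-like polarizable continuum model of toluene; the shift with the change of medium is +0.8 kcal/mol. Among the steps counted for the class, 56 in all, eight of ten shifts lie from +0.4 kcal/mol to +1.3 kcal/mol, around a median of +0.7 kcal/mol; this step belongs to those counted and lies within that span. When a further step of the class is taken up, add 0.7 kcal/mol to its barrier in the gas phase to estimate the one in the conductor-like model of toluene; the margin that goes with the estimate is 0.6 kcal/mol, the span's greatest distance from the median; the margin tells how well the one medium's barrier can stand in for the other's, nothing on the continuum model's accuracy; at 0.6 kcal/mol the margin is over half of the median's 0.7 kcal/mol: the rule says which way the barrier shifts rather than how far. Worked through for this step, 3.6 kcal/mol plus 0.7 kcal/mol equals 4.3 kcal/mol; the calculation in the conductor-like model of toluene gives 4.4 kcal/mol; the gap, 0.1 kcal/mol, lies inside the margin; without the 0.7 kcal/mol of the rule the gap is 0.8 kcal/mol. B3LYP-D3(BJ)/def2-SVP puts this step's gas-phase barrier too low: on the same geometries ωB97M-V/def2-TZVP gives 10.6 kcal/mol.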